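How high is the barrier when you push these two rings past each other? Turn to the drawing.

`[OH:9][c:8]1[c:2]([cH:11]c(O)cc1)-[c:5]1[c:4]([cH:3]n(-c2ccc(O)cc2)[n:6]1)/[CH:12]=[CH:10]/C(=O)O`

Here you see a pyrazole ring joined through C5-C2 to a benzene ring with two hydroxy groups, and C4 carries an acrylic acid arm through C12. That bond between the rings is the moving part. What happens here is a turn around the bond that joins two aromatic rings, through the plane. Next to the axis, C4 bears an alkene or imine carbon, N6 is bare, C8 bears a hydroxy group and C11 bears a hydrogen. In the flat form C4 lines up with C11, and N6 with C8. The energies and geometries stem from OrbMol v2, a neural network potential.

The forecaster, with only the drawing in hand, saw two effects competing on C5-C2. On the N6 side, H9 on the hydroxy group at C8 pointed at the lone pair of N6 and closed a six-membered hydrogen-bonded ring, which pulled the rings toward coplanarity. On the other side, the vinyl unit at C12 faced H11, a real clash but a softened one, because exocyclic angles on a five-membered ring splay open and only a hydrogen sat on C11. The arm could also turn about C4-C12 to relieve the strain, at some cost in conjugation. The forecaster therefore took the start to be a moderately twisted form with the hydrogen bond kept, since that bond tolerated some twist with little weakening. Passage through the flat form kept the bond intact and gained conjugation, leaving H11 pressed against the vinyl group as the only penalty. The forecaster thus settled on a shallow double-well hump, far below what a hydroxy group leaving N6 or passing C4 would have cost.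

Now open the calculation. How far apart do the ring planes sit? In the form it leaves the angle between the two ring planes is about 30°, at the saddle point 15°, in the form it reaches about 30°. The forecast of 28° for the twist at the start was about 2° too narrow. The torsion angle C4-C5-C2-C8 measures 163° in the transition state. C5-C2 is 1.47 Å at all three points. What about the contacts along the way? At the saddle point, where C4 meets C11, H12···H11 is down to 1.91 Å, and where N6 passes C8, the nearest approach is N6···H9 at 1.77 Å. In the form it leaves the angle N6-C5-C2 is 120°, at the transition state 119°, in the form it reaches 120°. Does anything else move? C12-C4 turns as well on the way. The potential was fitted to ωB97M-V with def2-TZVPD. Now back to your opening question: how high is it? Counting starts at the first minimum, in gas-phase electronic energy. The path crosses a saddle point 2.4 kcal/mol above the start. The path started from one initial conformer. For the barrier the guess was 1.5 kcal/mol, 0.9 kcal/mol too low. Where does the path finish? The end lies at 0.2 kcal/mol against the start, which counts as level. A second flat form, C4 beside C8, was left out.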